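Notes on this one, the step as drawn: `N#C[C@H]1C[C@@H](C(OC)=O)[N:2](C)[C@H]1c1c(cccc1)F.[CH2:7]([Cl:1])C(NC)=O>>CNC(=O)[CH2:7][N@@+:2]1(C)[C@H](C(=O)OC)C[C@H](C#N)[C@@H]1c1ccccc1F.[Cl-:1]`.

On seeing these structures the forecaster reasoned that two neutral partners would become an ion pair. It judged that charge separation to be costly. The change drawn is a substitution of halide by a tertiary amine. In the substrate N2 is a ring nitrogen bearing a methyl group, and in the chloroacetamide C7 is the methylene carbon bearing Cl1. N2-C7 forms and C7-Cl1 breaks.

It reasoned that the carbonyl next to C7 would activate that carbon, and that the amide hydrogen could reach the departing chloride. Both effects should lower the barrier. Against that, the forecaster judged N2 a poor nucleophile. It reasoned that two substituted ring carbons and a methyl group would hem in the approach to N2. The ester, the cyano group and the aryl ring should also pull density away and reduce its basicity. It also assumed that contacts between the partners would have to partly reorganise at the transition state. From this mix the forecaster inferred a single figure for the barrier.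

The forecaster expected a late transition state because charge separation would be costly. It reasoned that C7-Cl1 would be stretched past its normal length. It expected N2-C7 to remain longer than a finished ammonium bond. It reasoned that the surroundings of N2 would keep that bond from becoming much shorter.

The neural network potential OrbMol v2 provided structures and energies. For the height, counting starts at the complex of both partners, in gas-phase free energy (298 K and 1 atm, low modes treated after Grimme), unless noted. The computation gives a barrier of 37.5 kcal/mol. The blind forecast of 30.0 kcal/mol for the barrier lies 7.5 kcal/mol under the calculated value. The path began from one initial conformer.

A note on terms for the geometry: bond orders (Wiberg) and charges come from GFN2-xTB. The three reacting atoms give N2-C7-Cl1 at 171° at the saddle. Each changing bond carries its own figure: an N2-C7 bond order of 0.42 in the transition state and a C7-Cl1 bond order of 0.44. Now the two partners. The substrate has given up charge at the saddle point, and the chloroacetamide has taken up charge at the transition state.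

For the new bond, the optimised structures have N2-C7 measuring 1.51 Å at the product end and an N2-C7 distance of 1.95 Å in the transition state. The guess of 2.00 Å for N2-C7 is 0.05 Å longer than the calculated value.

The bond to chlorine comes with a C7-Cl1 distance of 1.79 Å in the path's first minimum and a C7-Cl1 distance of 2.40 Å at the saddle. The forecast of 2.35 Å for C7-Cl1 is 0.05 Å shorter than the calculated value. The potential was fitted to ωB97M-V with def2-TZVPD.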